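`Clc1ccc([C@@H:3]2[CH:4]=[CH:1][CH2:5][N:7]=[N:9]2)cc1>>Clc1ccc(/[CH:3]=[CH:4]/[CH:1]=[CH2:5])cc1.[N:7]#[N:9]`

`C[C@H:3]1[CH:4]=[CH:1][CH2:5][N:7]=[N:9]1>>C/[CH:3]=[CH:4]/[CH:1]=[CH2:5].[N:7]#[N:9]`

Each of the two reactions drawn here, read from left to right, is a retro-Diels-Alder loss of dinitrogen from a 3,6-dihydropyridazine to a diene.

The single change between the two structures is the group on C3: the 4-chlorophenyl member carries a 4-chlorophenyl group there, the methyl member a methyl group. The rest of the two reactants is identical. Each is a six-membered ring of four carbons and two nitrogens, read round the ring as C3, C4, C1, C5, N7 and N9. C4 and C1 are joined by a double bond, N7 and N9 by another, and C5 is a methylene carbon. C3 bears one hydrogen besides its group and is a stereocentre. In both reactions two bonds break, C3-N9 and C5-N7, and no bond forms between atoms that were apart. The ring opens at these two bonds, on either side of the N7-N9 unit. C4-C1 drops to a single bond, while C3-C4 and C1-C5 each rise to a double bond. N7-N9 becomes the triple bond of dinitrogen. The changed group sits directly on a reacting atom: C3, the atom that loses its bond to N9. The products are dinitrogen and an open-chain diene running from C3 to C5, with the changed group on its end atom C3.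

For either member a barrier is the height above the reactant at its lowest located minimum; all barriers here are electronic energies in the gas phase; no lower barrier is named where the two lie within 1.0 kcal/mol; each structure is the one optimised at B3LYP-D3(BJ)/def2-SVP, whatever the level of its energy.

At M06-2X/def2-TZVP the barrier is 8.1 kcal/mol for the 4-chlorophenyl member and 10.7 kcal/mol for the methyl member: the two lie 2.6 kcal/mol apart, and the 4-chlorophenyl member has the lower barrier.

The 4-chlorophenyl member comes to a barrier of 9.3 kcal/mol at ωB97M-V/def2-TZVP, the methyl member to one of 11.8 kcal/mol; the 4-chlorophenyl member's is the lower by 2.5 kcal/mol.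

The change from M06-2X/def2-TZVP to ωB97M-V/def2-TZVP moves the 4-chlorophenyl member's barrier by +1.2 kcal/mol and the methyl member's by +1.1 kcal/mol; taken as the methyl member's barrier less the 4-chlorophenyl member's, the gap is +2.6 kcal/mol at M06-2X/def2-TZVP and +2.5 kcal/mol at ωB97M-V/def2-TZVP, a move of 0.1 kcal/mol.

Among 315 counted pairs that 253 reactions of the class form, a single barrier moves by a median of 1.1 kcal/mol, the gap of a pair by a median of 0.2 kcal/mol, signs left aside; eight of ten gaps keep within 0.3 kcal/mol; 146 of the pairs have a gap that is called at M06-2X/def2-TZVP: at ωB97M-V/def2-TZVP the order is kept in 133 of these, turned round in none and too close to call in 13; the count holds this pair too.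

As for a further pair of this class, the gap at M06-2X/def2-TZVP carries over to ωB97M-V/def2-TZVP as it is, within 0.3 kcal/mol in eight cases of ten; a barrier by itself moves by 1.1 kcal/mol in the median, at least twice as far as a gap (0.2 kcal/mol); these numbers leave aside how near either level comes to the truth.

Worked on this pair: a move of 0.1 kcal/mol, within the 0.3 kcal/mol that eight of ten keep; the pair's order holds: the 4-chlorophenyl member has the lower barrier at M06-2X/def2-TZVP and at ωB97M-V/def2-TZVP.

How often such an estimate holds was counted on some computed cases of the class; for further cases it may hold less often.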